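The forecaster saw the drawn structures and the list of bonds that change, and it saw no number of the calculation. What can be read from that much, and what has to wait for a number? The step as drawn is this: `[c:7]1(C(C)C)[cH:6][c:4]([O:8][C:1]([CH:2]=[CH2:10])(C)C)[c:5](c2c1C(=O)C(=C(C2=O)O)C)C=O>>[C:5]1([C:4]([C@H:6]([CH2:10][CH:2]=[C:1](C)C)[C:7](=C2C=1C(=O)C(=C(C)C2=O)O)C(C)C)=[O:8])C=O`.

As drawn, the step is the Claisen rearrangement of an allyl aryl ether.

In the reactant O8 links C4 of the ring to C1. C1 carries two methyl groups and the vinyl group made of C2 and C10. C5 carries a formyl group, C7 carries an isopropyl group, and C6, between C4 and C7, carries a hydrogen. The bond C10-C6 forms and the bond C1-O8 breaks. In the product O8-C4 has risen to a double bond, C2-C1 has risen to a double bond, and C10-C2 has dropped to a single bond.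

What would someone reason from that drawing alone? The forecaster reasoned that tertiary C1 would make the ether bond weak. It reasoned that the two methyl groups would stabilise the allyl fragment and support positive charge at C1. The forecaster thought that the formyl group and the fused quinone would make the aryloxy part a better leaving fragment. It judged that a ring fused to a quinone would have less to lose on dearomatisation. The isopropyl group on C7 should hinder the approach of C10 slightly. The rest should bring the barrier down all the same. The forecaster expected a dissociative transition state, with bond breaking ahead of bond making. C1-O8 should be well stretched, and the forecaster expected C10-C6 to be somewhat longer than C1-O8.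

None of that can be checked by inspection. What has to be known is how high the barrier stands, and how far apart the atoms of the two drawn bonds are at the transition state.

Both geometries and energies rest on OrbMol v2 (a neural network potential). Gas-phase electronic energy is meant, counted from the minimum on the reactant side, except where stated.

So, how high? The reactant faces a barrier of 33.2 kcal/mol, and the blind forecast of 27.0 kcal/mol for the barrier came out 6.2 kcal/mol too low. And the balance between the two sides of the step? The calculation sets a reaction energy that comes to 9.8 kcal/mol from start to end of the path. The path was traced from a single starting conformer.

What does the saddle point look like, bond by bond? GFN2-xTB yielded the Wiberg bond orders. The two bonds that form and break carry a C10-C6 bond order of 0.32 at the saddle and a C1-O8 bond order of 0.22. The three carbons C1, C2 and C10 show a C2-C1 bond order of 1.40 and a C10-C2 bond order of 1.49. Around C4 the structure has an O8-C4 bond order of 1.48, a C4-C6 bond order of 1.19 and a C4-C5 bond order of 1.13.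

That leaves the distances. The reactant has C1-O8 measuring 1.47 Å at the start of the path, and the saddle point shows C1-O8 at 2.20 Å at the saddle. The guess of 2.35 Å for C1-O8 lay 0.15 Å too long.

And the bond that forms? The product has a C10-C6 distance of 1.56 Å at the product end. The computed saddle point has C10-C6 measuring 2.20 Å at the saddle; the forecast of 2.45 Å for C10-C6 ended up 0.25 Å too long. The potential approximates ωB97M-V with def2-TZVPD. The energy of the saddle point was lowered by three tenths of a kcal/mol, a shift fitted to DFT on like steps.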